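In `C[C@@H:1](Oc1ccccc1)[C:5](=O)[N:8]=[N+:3]=[N-:9]>>C[C@@H:1](Oc1ccccc1)[N:8]=[C:5]=O.[N:3]#[N:9]`, one bond has to be made and two have to be broken: C1-N8 forms, while C1-C5 and N8-N3 break. In the same step, C5-N8 rises to a double bond and N3-N9 rises to a triple bond. The reactant, `C[C@@H:1](Oc1ccccc1)[C:5](=O)[N:8]=[N+:3]=[N-:9]`, is a single molecule. C1 is its stereocentre, and as drawn it carries four groups: a methyl group, a hydrogen, a phenoxy group attached through its ether oxygen, and C5. C5 is the carbonyl carbon, bonded to C1, to the carbonyl oxygen and to N8. N8 is the inner nitrogen of the azide group, whose chain runs from N8 through N3 to N9, with a formal positive charge on N3 and a formal negative charge on N9. The phenyl ring of the phenoxy group has six carbon atoms. The product side holds two molecules. One is the isocyanate `C[C@H:1]([N:8]=[C:5]=O)Oc1ccccc1`; the other is dinitrogen, `[N:3]#[N:9]`, made up of N3 and N9, neither of which carries a formal charge there. In the isocyanate, the chain runs from C1 through N8 and C5 to the oxygen that was the carbonyl oxygen of the reactant, and C5 has just two neighbours, N8 and that oxygen. The methyl group, the hydrogen and the phenoxy group all remain on C1. The phenyl ring and its ether oxygen appear in none of the bonds that change. The labelled drawings keep the same chirality mark at C1, with N8 occupying the position of C5.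
This reaction's class has a card, which rests on 34 reactions of our own computing; each is, as drawn, a Curtius rearrangement, and has a path that joins its two ends; all of them start from an acyl azide whose carbonyl carbon is bound to a saturated carbon with one hydrogen; the same holds of this reaction, which is not one of them. The level is ωB97M-V/def2-TZVP//B3LYP-D3(BJ)/def2-SVP in the gas phase, the energies are electronic, and a barrier counts from the minimum at the reactant end of the path. The card's median barrier, 26.5 kcal/mol, serves as the estimate for this reaction; eight of ten of the card's barriers lie between 25.7 kcal/mol and 29.6 kcal/mol. The card's test on itself: each member is left out in turn and given the median of the others; the mean absolute error is 1.1 kcal/mol, and 79% of the estimates lie within two kcal/mol. Computed for this reaction itself, the barrier is 28.4 kcal/mol. This barrier lies inside the span in which eight of ten of the card's barriers lie. At 1.9 kcal/mol too low, the estimate's miss is larger than the card's mean error of 1.1 kcal/mol. At the saddle point, for C1-N8 eight of ten of the card's reactions have 2.19 Å to 2.26 Å; their median, the estimate, is 2.20 Å, and the calculation gives 2.25 Å, 0.05 Å from it; for C1-C5 eight of ten of the card's reactions have 1.60 Å to 1.64 Å; their median, the estimate, is 1.60 Å, and the calculation gives 1.64 Å, 0.04 Å from it; for N8-N3 eight of ten of the card's reactions have 1.75 Å to 1.81 Å; their median, the estimate, is 1.79 Å, and the calculation gives 1.75 Å, 0.04 Å from it. As judged by how far its bonds have changed, the saddle point is early.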